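Start with the groups on the reacting atoms, as you see them in `[H]/N=[C:3](\N)[N:6](N)[CH2:7][NH:8]O>>N[N:6]=[CH2:7].[H]/N=[C:3](\N)[NH:8]O`. The bonds that change in this step: a carbon-nitrogen bond forms, two carbon-nitrogen bonds break and a carbon-nitrogen single bond becomes a double bond; the members of its class, steps that start from one molecule, drawn from a public data set and recomputed here, share this pattern. The sorting looks at the changing bonds and at which of them share an atom, at nothing beyond in the molecule; the members hold up to 10 non-hydrogen atoms.

You have one open-chain molecule on the left and two molecules on the right. What does C3 carry in the reactant? It is a carbon with three nitrogens on it: a doubly bonded imine nitrogen with one hydrogen, an amino group, and N6. And N6? Besides C3, it holds an amino group of its own and the methylene carbon C7. C7 bears two hydrogens and links N6 to N8, and N8 bears one hydrogen and a hydroxy group.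

Now, which bonds change between these four atoms? N6-C3 breaks, and C7-N8 breaks. N8-C3 forms, and you can read the new bond in `[H]/N=[C:3](\N)[NH:8]O`, where N8 sits on C3 and still bears its hydroxy group. C7-N6 rises to a double bond, and you can read that in `[CH2:7]=[N:6]N`, with a methylene end at C7 and an amino group on N6. Where do you find a ring in all this? At the saddle point alone: there C3, N6, C7 and N8 form a ring of four atoms.

Both barriers are electronic energies in the gas phase, counted from the minimum at the reactant end of the path, on geometries from B3LYP-D3(BJ)/def2-SVP. Between B3LYP/def2-SVP and B3LYP-D3(BJ)/def2-SVP this step's barrier moves by -0.5 kcal/mol: from 55.2 kcal/mol to 54.7 kcal/mol. For that change the class's median is -0.7 kcal/mol over 162 steps computed alike; eight of ten lie between -1.6 kcal/mol and +0.2 kcal/mol; this step lies inside that span. Here the allowance outweighs the class's median move, -0.7 kcal/mol; what carries over to a next step computed alike is the barrier at B3LYP/def2-SVP plus the class's median, with an allowance of 0.9 kcal/mol, as an estimate of the barrier at B3LYP-D3(BJ)/def2-SVP: the sum lay that near in eight of ten or more of the steps counted. If nothing is added, this step's barrier at B3LYP/def2-SVP is 0.5 kcal/mol off the one at B3LYP-D3(BJ)/def2-SVP; the sum with the median, 54.5 kcal/mol, is 0.2 kcal/mol off, within the allowance. This step is one of the 162 steps counted.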